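The reactant, `F[C@@H:9]1[CH:2]=[CH:6][O:8]1`, is a four-membered ring of one oxygen atom and three carbon atoms. O8 is bonded to C6 and to C9, C6 and C2 share the ring's double bond, and C2 is singly bonded to C9. C9 is the saturated ring carbon: it carries the fluorine atom and one hydrogen atom. C2 and C6 each carry one hydrogen atom. The reaction as drawn is `F[C@@H:9]1[CH:2]=[CH:6][O:8]1>>F/[CH:9]=[CH:2]/[CH:6]=[O:8]`. As drawn, from left to right, this step is a four-electron ring opening of a 2H-oxete.

Reading the two sides against each other gives the bonds that change. O8-C9 breaks, and the ring is lost with it. O8-C6 rises to a double bond, C2-C9 rises to a double bond, and C6-C2 drops to a single bond. The product, `[O:8]=[CH:6]/[CH:2]=[CH:9]/F`, is an open chain with a carbon-oxygen double bond at one end and the fluorine atom at the other. In that chain C6 bears the oxygen atom, C2 stands in the middle, and C9 bears the fluorine atom. Of the four bonds that change, one is lost outright; the other three stay between the same atoms and change their order.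

Three questions stand open. How high is the barrier that separates the ring from the chain? Where along the stretch in which the bonds change does the transition state lie? And does the path hold one stage or several?

Energies and bond orders need a convention. Barriers are counted from the minimum at the reactant end of the path; unless something else is named they are given in electronic energy, in the gas phase, at B3LYP-D3(BJ)/def2-SVP. The bond orders are of Wiberg's kind, in the IAO basis and the charges are IAO charges.

The bond to look at is O8-C9, with its length and its bond order. 26% into the stretch of the path in which the bonds change, the electronic energy at B3LYP-D3(BJ)/def2-SVP in the gas phase stands at 13.1 kcal/mol above the minimum at the reactant end of the path; O8-C9 is 1.73 Å long (bond order 0.73).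

The next place to look at is the saddle point of the path. The transition state lies at 54% of the stretch of the path in which the bonds change. Judged by how far the bond changes have come, the transition state is central. For the breaking bond itself, O8-C9 is half changed at 55% of the stretch of the path in which the bonds change. The calculation gives this saddle point a barrier of 18.5 kcal/mol in electronic energy above the minimum at the reactant end of the path at B3LYP-D3(BJ)/def2-SVP in the gas phase. Beside it stands a barrier of 21.5 kcal/mol in electronic energy above the minimum at the reactant end of the path at ωB97M-V/def2-TZVP//B3LYP-D3(BJ)/def2-SVP in the gas phase.

Does the energy profile hold a further stage beyond this maximum? The path has a single stage.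

Beyond the transition state, the same ring bond is the one to look at again, with its length and its bond order. 94% into the stretch of the path in which the bonds change, the electronic energy at B3LYP-D3(BJ)/def2-SVP in the gas phase stands at 6.7 kcal/mol above the minimum at the reactant end of the path; O8-C9 is 2.24 Å long (bond order 0.14). The point at 94% of that stretch is not the path's end: its energy stands 33.2 kcal/mol above the minimum at the product end of the path. The step has a reaction energy in electronic energy between the minima at the two ends of the path at B3LYP-D3(BJ)/def2-SVP in the gas phase that comes to -26.5 kcal/mol.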